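Notes to self on the ethylene-to-imine double hydrogen transfer. What the forecaster could see: the two drawn structures, the list of bonds that change, and the level and medium asked for. What it could not see: any computed energy, length or bond order. The whole step reads `[CH2:8]=[CH2:2].[H]/[N:5]=[CH:3]/C(=C)C>>[CH:8]#[CH:2].C=C(C)[CH2:3][NH2:5]`. To fix the names, partner A is `[CH2:8]=[CH2:2]`, which bears C2, H2, H8 and C8, and partner B is `[H]/[N:5]=[CH:3]/C(=C)C`, which bears C3 and N5.

From the drawing alone: C2-H2 breaks and C8-H8 breaks on the two-carbon molecule, C3-H2 forms at the imine carbon, and N5-H8 forms at the nitrogen. C2-C8 is drawn double on the left and triple on the right. C3-N5 drops to a single bond. The reacting atoms C2, H2, C3, N5, H8 and C8 form a ring of six atoms at the transition state. The isopropenyl group sits on C3, and N5 carries only a hydrogen.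

Now the forecast. The forecaster reasoned that ethylene should be a poor hydrogen donor, because turning it into acetylene would cost a great deal of energy. It reasoned that hydrogenating the imine would pay back only part of that cost, so the step should be strongly endothermic. The barrier was expected to lie above that endothermicity. The forecaster thought the isopropenyl group would stabilise the imine slightly, which should make the transfer marginally harder. From the endothermicity the forecaster inferred that the transition state would be late and product-like. The bond from C8 to H8 was therefore expected to be considerably stretched already. The new bond from N5 to H8 should, in the forecaster's view, stand only somewhat beyond a finished bond between nitrogen and hydrogen.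

On to the calculation, geometry before energy. H8 starts on carbon with a C8-H8 distance of 1.09 Å at the reactant end of the path. The optimised saddle point has a C8-H8 distance of 1.64 Å at the transition state. For this breaking bond, the forecast of 1.42 Å for C8-H8 came out 0.22 Å too short. On the nitrogen side of the same hydrogen, the structure has an N5-H8 distance of 1.12 Å, to be set beside an N5-H8 distance of 1.02 Å at the product end of the path. The blind forecast of 1.25 Å for N5-H8 at the transition state came out 0.13 Å too long, which counts as a hit. The other hydrogen, H2, sits between its two carbons with a C2-H2 distance of 1.35 Å and a C3-H2 distance of 1.36 Å.

Next question: how far has each bond come? A convention is needed here: charges are IAO charges and bond orders are Wiberg bond orders in the IAO basis, at B3LYP-D3(BJ)/def2-SVP. For the H8 pair, C8-H8 has made 76% of its change in bond order at the transition state, and N5-H8 has made 75% of its change in bond order. For the H2 pair, C2-H2 has made 52% of its change in bond order, and C3-H2 has made 50% of its change in bond order. Over all four, on average the four forming and breaking bonds stand at 63% of their change in bond order. As to where the saddle point lies on the path, the blind forecast that the transition state would be late holds: the saddle point is late.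

Energies come at the end of these notes. The convention: what follows is electronic energy at M06-2X/def2-TZVP on geometries from B3LYP-D3(BJ)/def2-SVP in the gas phase wherever nothing else is named, with each barrier counted from the complex of the two partners. Between the two ends, the computation yields a reaction energy of 25.2 kcal/mol in electronic energy between the minima at the two ends of the path at M06-2X/def2-TZVP//B3LYP-D3(BJ)/def2-SVP in the gas phase. The climb itself comes out as a 61.9 kcal/mol barrier in electronic energy above the complex of the two partners at M06-2X/def2-TZVP//B3LYP-D3(BJ)/def2-SVP in the gas phase. Regarding that height, the blind forecast of 58.0 kcal/mol for the barrier in electronic energy above the complex of the two partners at M06-2X/def2-TZVP//B3LYP-D3(BJ)/def2-SVP in the gas phase came out 3.9 kcal/mol too low.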